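Which number do I quote as the barrier of this step, when the calculation offers so many?

Start with the drawing: `COC(N=[C:6]=[N:5]C)OC.[O:4]=[CH:8][OH:1]>>COC(/N=[C:6](/[NH:5]C)[O:4][CH:8]=[O:1])OC`. C6 stands between two nitrogens and is double-bonded to both. N5 carries a methyl group, and the other nitrogen carries a carbon with two methoxy groups and one hydrogen. In the acid, C8 bears one hydrogen, the carbonyl oxygen O4 and the hydroxyl oxygen O1, and H1 sits on O1. Reading across to the product, N5-H1 forms, C6-O4 forms and O1-H1 breaks. N5-C6 drops to a single bond, O4-C8 drops to a single bond and C8-O1 rises to a double bond. As drawn, from left to right, this step is an addition of a carboxylic acid to a carbodiimide over a ring of six, giving the O-acylisourea.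

The structures tell us what changes, and they leave the height open. How high does the saddle point stand above the two molecules? Does that height change with the kind of energy, with the level of theory, with the medium?

Every quoted number needs a convention. Here is ours: unless something else is named, barriers are counted from the separated molecules and given in electronic energy, in the gas phase, at ωB97M-V/def2-TZVP//B3LYP-D3(BJ)/def2-SVP. On that footing the calculation gives a barrier that comes to 8.0 kcal/mol in electronic energy above the separated molecules at ωB97M-V/def2-TZVP//B3LYP-D3(BJ)/def2-SVP in the gas phase. That is the number to start from, and every other one below belongs to the same saddle point.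

Take the kinds of energy in turn. Zero-point energy comes first, and the step then has a barrier that comes to 7.2 kcal/mol in electronic energy with zero-point energy above the separated molecules at ωB97M-V/def2-TZVP//B3LYP-D3(BJ)/def2-SVP in the gas phase. Enthalpy is the next kind, with a barrier that comes to 6.7 kcal/mol in enthalpy above the separated molecules at ωB97M-V/def2-TZVP//B3LYP-D3(BJ)/def2-SVP in the gas phase. Free energy comes after that, and in its harmonic form the saddle point has a barrier that comes to 19.1 kcal/mol in free energy (harmonic, 1 atm) above the separated molecules at ωB97M-V/def2-TZVP//B3LYP-D3(BJ)/def2-SVP in the gas phase. The treatment of low modes after Grimme gives each vibration an entropy between that of a harmonic oscillator and that of a free rotor, closer to the rotor the softer the vibration, and it leaves zero-point energy and enthalpy harmonic. Free energy treated that way brings a barrier that comes to 19.8 kcal/mol in free energy (low modes after Grimme, 1 atm) above the separated molecules at ωB97M-V/def2-TZVP//B3LYP-D3(BJ)/def2-SVP in the gas phase. The standard state is the last choice among the kinds. Changing it in the harmonic treatment brings a barrier that comes to 17.2 kcal/mol in free energy (harmonic, 1 M) above the separated molecules at ωB97M-V/def2-TZVP//B3LYP-D3(BJ)/def2-SVP in the gas phase. Changing it in the treatment of low modes brings a barrier that comes to 17.9 kcal/mol in free energy (low modes after Grimme, 1 M) above the separated molecules at ωB97M-V/def2-TZVP//B3LYP-D3(BJ)/def2-SVP in the gas phase. So when you quote this barrier, name its kind beside it.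

Now return to electronic energy, keep the geometries, and vary the level of theory. Level after level on the same structures (the saddle point and the minima on both sides, from B3LYP-D3(BJ)/def2-SVP), the barrier in electronic energy above the separated molecules in the gas phase reads 2.2 kcal/mol at B3LYP-D3(BJ)/def2-SVP, 6.9 kcal/mol at B3LYP-D3(BJ)/def2-TZVP, 9.5 kcal/mol at M06-2X/def2-TZVP, 5.9 kcal/mol at PBE0-D3(BJ)/def2-TZVP and 8.0 kcal/mol at ωB97M-V/def2-TZVP. Three of these can also be read as shifts. Staying with the functional of the geometry, with B3LYP-D3(BJ)/def2-SVP as the reference, B3LYP-D3(BJ)/def2-TZVP//B3LYP-D3(BJ)/def2-SVP gives a barrier, counted from the separated molecules, that is 4.7 kcal/mol higher, in electronic energy in the gas phase. Changing the functional as well, with B3LYP-D3(BJ)/def2-SVP as the reference, M06-2X/def2-TZVP//B3LYP-D3(BJ)/def2-SVP gives a barrier, counted from the separated molecules, that is 7.3 kcal/mol higher, in electronic energy in the gas phase, and with B3LYP-D3(BJ)/def2-SVP as the reference, PBE0-D3(BJ)/def2-TZVP//B3LYP-D3(BJ)/def2-SVP gives a barrier, counted from the separated molecules, that is 3.7 kcal/mol higher, in electronic energy in the gas phase.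

Last comes the medium, with two solvents and two continuum models for each. Take one solvent: at B3LYP-D3(BJ)/def2-SVP, in electronic energy, a conductor-like polarizable continuum model of acetonitrile in place of the gas phase raises the barrier, counted from the separated molecules, by 3.4 kcal/mol, and at B3LYP-D3(BJ)/def2-SVP, in electronic energy, the SMD (solvation model based on density) continuum model of acetonitrile in place of the gas phase raises the barrier, counted from the separated molecules, by 4.2 kcal/mol. Then the other solvent: at B3LYP-D3(BJ)/def2-SVP, in electronic energy, a conductor-like polarizable continuum model of toluene in place of the gas phase raises the barrier, counted from the separated molecules, by 1.9 kcal/mol, and at B3LYP-D3(BJ)/def2-SVP, in electronic energy, the SMD (solvation model based on density) continuum model of toluene in place of the gas phase raises the barrier, counted from the separated molecules, by 2.9 kcal/mol.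

That leaves the place where the step leads. The step shows a -5.9 kcal/mol reaction energy in electronic energy between the minima at the two ends of the path at B3LYP-D3(BJ)/def2-SVP in the gas phase. The path ends on a -7.8 kcal/mol reaction energy in electronic energy between the minima at the two ends of the path at ωB97M-V/def2-TZVP//B3LYP-D3(BJ)/def2-SVP in the gas phase.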